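`C[C:3]1=[CH:4][C@@H:9](Cl)[O:2]1`

No bond has to be made between atoms that start apart, and the one bond that has to break is O2-C9: `C[C:3]1=[CH:4][C@@H:9](Cl)[O:2]1>>C[C:3](/[CH:4]=[CH:9]\Cl)=[O:2]`. The step drawn here, read from left to right, is a four-electron ring opening of a 2H-oxete. The starting material has a single ring of four atoms: O2, C3, C4 and C9. O2 is the one heteroatom in that ring, bonded to C3 on one side and to C9 on the other. C3 and C4 share the one double bond of the ring. C3 carries a methyl group outside the ring and has no hydrogen. C4 carries one hydrogen. C9 is the one saturated carbon of the ring; it carries a hydrogen and a chlorine, and it is a stereocentre, drawn with one definite configuration. So C9 bears both the chlorine and the ring oxygen O2. Nothing joins or leaves the molecule in this step, so starting material and product are isomers. O2-C9 breaks, and the ring is lost with it. O2-C3 rises to a double bond. C4-C9 rises to a double bond. C3-C4 drops to a single bond. The bonds to the methyl group and to chlorine stand as drawn on both sides. The product is an open chain with a new ketone carbonyl at C3 and a new alkene between C4 and C9, drawn with chlorine on C9 cis to C3, and C9 is no longer a stereocentre. B3LYP-D3(BJ)/def2-SVP, gas phase, for energies, geometries and harmonic frequencies alike; in this class one molecule passes through the saddle point, and both barriers count from the reactant at its lowest located minimum. Added here is the change in zero-point energy, the energy that a molecule's vibrations keep even at absolute zero. The barrier goes from 31.3 kcal/mol in electronic energy to 29.4 kcal/mol with zero-point energy: by -1.9 kcal/mol. 212 reactions counted for the class: a median correction of -1.8 kcal/mol, four in five between -2.0 kcal/mol and -1.3 kcal/mol. Among these reactions a correction of -1.8 kcal/mol brought the electronic barrier to the one with zero-point energy, within a margin of 0.5 kcal/mol, in at least four cases in five. Here: 29.5 kcal/mol with the median correction, 29.4 kcal/mol by the calculation: 0.1 kcal/mol apart, inside the margin.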